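Reading this as a synthetic chemist, I keep the drawing next to the numbers. The reactant end of the path is this compound: `C[C:3](=[CH2:4])[C:7](C1CCCC1)=[N+:9]=[N-:8]`. Read it from the left. C3 carries a methyl group and a double bond to C4, a methylene end with two hydrogens. C3 is also joined by a single bond to C7. C7 carries a cyclopentyl ring and a double bond to N9, and N9 is double-bonded to N8 at the tip of the diazo group. N9 has the formal plus charge and N8 the formal minus charge. So the atoms run in a chain, C4, C3, C7, N9, N8, and its two ends are C4 and N8.

The whole step as drawn is `C[C:3](=[CH2:4])[C:7](C1CCCC1)=[N+:9]=[N-:8]>>C[C:3]1=[C:7](C2CCCC2)[N:9]=[N:8][CH2:4]1`. As drawn, from left to right, this step is a 1,5-electrocyclisation of a vinyldiazo compound to a 3H-pyrazole. The right-hand side holds a five-membered ring, and the methyl group and the cyclopentyl ring both stay on it.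

Bond orders are Wiberg bond orders in the IAO basis. One new bond forms, C4-N8, and it closes the ring. Nothing is drawn as breaking. C3-C7 rises to a double bond. C4-C3 drops to a single bond, and C7-N9 drops to a single bond.

Three things stay open on the drawing alone: where the top of the climb lies, how high it is, and how far the new bond has come there. The setting, unless another is named: electronic energy, B3LYP-D3(BJ)/def2-SVP, the gas phase, with a barrier measured from the minimum at the reactant end of the path.

Where does the transition state lie? The transition state is reached at 40% of the stretch of the path in which the bonds change. Take the pair C4 and N8 there: 40% of the way along the stretch of the path in which the bonds change, the electronic energy at B3LYP-D3(BJ)/def2-SVP in the gas phase lies 22.8 kcal/mol above the minimum at the reactant end of the path; C4-N8 measures 2.22 Å (bond order 0.43).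

How high is the barrier? The step has to clear a 22.8 kcal/mol barrier above the minimum at the reactant end of the path, in electronic energy at B3LYP-D3(BJ)/def2-SVP in the gas phase. Beside that figure stands a 23.6 kcal/mol barrier above the minimum at the reactant end of the path, in electronic energy at ωB97M-V/def2-TZVP//B3LYP-D3(BJ)/def2-SVP in the gas phase.

How far has the bond change come at the transition state? Judged by how far the bond change has come at the transition state, 38% (under 40% early, over 60% late), the transition state is early; the per cent of the stretch says where it lies on the way, which is another measure. The path runs in one stage.

Where along the stretch is C4-N8 midway through its change? C4-N8 reaches half of its change at 49% of the stretch of the path in which the bonds change.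

On to C4 and N8 once more: 99% of the way along the stretch of the path in which the bonds change, the electronic energy at B3LYP-D3(BJ)/def2-SVP in the gas phase lies 6.0 kcal/mol below the minimum at the reactant end of the path; C4-N8 measures 1.58 Å (bond order 0.96). The path goes on beyond the point at 99% of that stretch: the energy there is still 6.2 kcal/mol above the minimum at the product end of the path. The step comes out with a reaction energy that comes to -12.2 kcal/mol between the minima at the two ends of the path, in electronic energy at B3LYP-D3(BJ)/def2-SVP in the gas phase.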